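Start with what you can read off the drawing, `CO[C:4]([O:6][C@@H:5](C(F)F)[CH:3]=[CH2:2])=[CH2:9]>>CO[C:4](=[O:6])[CH2:9][CH2:2]/[CH:3]=[CH:5]/C(F)F`. C5 carries the difluoromethyl group and the oxygen O6, and it is joined to C3, which shares a double bond with C2. C4 carries a methoxy group, O6 and the methylene end C9. Across the reaction, C9-C2 forms and O6-C5 breaks. C4-O6 rises to a double bond and C5-C3 rises to a double bond, while C9-C4 drops to a single bond and C3-C2 drops to a single bond. Now the partner: `[CH2:2]=[CH:3][C@@H:5]([O:6][C:4](=[CH2:9])OC)c1ccccn1`. What has changed? One group: a 2-pyridyl ring stands on C5 in place of the difluoromethyl group. The change therefore sits right on an atom that loses a bond.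

What did a forecaster make of this from the structures alone? The forecaster reasoned that the carbon-oxygen bond at C5 would break ahead of the new carbon-carbon bond. It expected C5 to carry developing positive and radical-like character. The 2-pyridyl ring should spread that character and conjugate with the forming C3-C5 double bond. The difluoromethyl group should withdraw electron density from C5 and offer no such conjugation. The forecaster concluded that the 2-pyridyl member would have the lower barrier, and it guessed a figure for the gap.

Here the level is ωB97M-V/def2-TZVP//B3LYP-D3(BJ)/def2-SVP in the gas phase, energies are told in electronic energy and a barrier is measured from the reactant at its lowest located minimum, save where something else is named. Each member's transition state is a boat; the chair paths are not compared here. The blind forecast that the 2-pyridyl member would have the lower barrier holds: the barrier in electronic energy above the reactant at its lowest located minimum at ωB97M-V/def2-TZVP//B3LYP-D3(BJ)/def2-SVP in the gas phase for the 2-pyridyl member, 24.7 kcal/mol, is lower than that for the difluoromethyl member, 25.9 kcal/mol. On the size of the gap, the blind forecast of 3.0 kcal/mol for the gap by which the 2-pyridyl member would lie below the other, both barriers taken in electronic energy above the reactant at its lowest located minimum at ωB97M-V/def2-TZVP//B3LYP-D3(BJ)/def2-SVP in the gas phase, came out 1.8 kcal/mol too large, which counts as a hit. Set side by side, the barrier in electronic energy above the reactant at its lowest located minimum at ωB97M-V/def2-TZVP//B3LYP-D3(BJ)/def2-SVP in the gas phase of the difluoromethyl member lies 1.2 kcal/mol above that of the 2-pyridyl member.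

Now turn to the transition states themselves. How far has each bond come? By bond order is meant the Wiberg bond order in the IAO basis, at B3LYP-D3(BJ)/def2-SVP. The transition state is early in both members. Take the bond at the carbon you changed, along with its partner across the ring. The 2-pyridyl member shows lengths of 2.77 Å for C9-C2 and 1.88 Å for O6-C5 at the transition state of the 2-pyridyl member. Beside it, the difluoromethyl member shows lengths of 2.56 Å for C9-C2 and 1.86 Å for O6-C5 at the transition state of the difluoromethyl member. The two members are about the same in the O6-C5 distance and the mean share of their change in bond order that the two forming and breaking bonds have made, all at the transition state. And within each member? At the transition state of the 2-pyridyl member, O6-C5 is further along than C9-C2, and at the transition state of the difluoromethyl member, O6-C5 is further along than C9-C2. Now look at the bond that forms at the other end of the ring. C9-C2 at the transition state of the 2-pyridyl member, 2.77 Å, is longer than that bond at the transition state of the difluoromethyl member, 2.56 Å. How evenly do the two bonds change? The synchronicity at the transition state of the 2-pyridyl member, 0.49, is smaller than that at the transition state of the difluoromethyl member, 0.65. And where does the step end? The reaction energy in electronic energy between the reactant and the product, each at its lowest located minimum at ωB97M-V/def2-TZVP//B3LYP-D3(BJ)/def2-SVP in the gas phase for the difluoromethyl member, -37.2 kcal/mol, is higher than that for the 2-pyridyl member, -38.5 kcal/mol. You can also set a second pair of barriers beside the first: the barrier in electronic energy above the reactant at its lowest located minimum at B3LYP-D3(BJ)/def2-SVP in the gas phase for the 2-pyridyl member, 17.4 kcal/mol, is lower than that for the difluoromethyl member, 19.6 kcal/mol.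

Does the C9-C2 distance at the transition state go along with the barrier in this pair?

In this pair the lower barrier in electronic energy above the reactant at its lowest located minimum at ωB97M-V/def2-TZVP//B3LYP-D3(BJ)/def2-SVP in the gas phase goes with the longer C9-C2 distance at the transition state.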